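What is attached to the reacting atoms? In `C[C@@:4]12C[C@@H](C3CCC3)[C@@H:8]([N:1]=[N:9]1)[N:6]=[N:5]2`, C4 carries a methyl group and C8 carries a hydrogen. Three bridges join these two carbons: N9 and N1, N5 and N6, and a two-carbon bridge whose methylene stands on C4 and whose other carbon, next to C8, bears the cyclobutyl group.

What has to change can be read off the two sides. C4-N5 and N6-C8 break, and N5 with N6 leaves as `N#N`. C4-N9 rises to a double bond, C8-N1 rises to a double bond, and N1-N9 drops to a single bond. What remains is `CC1=NN=C[C@H](C2CCC2)C1`, a ring of six atoms.

The saddle point of this step and the minima on both sides were optimised at B3LYP-D3(BJ)/def2-SVP, and every other level is a single point on those geometries. Two things have to be known: how high is the barrier, and how far does that number differ from level to level? What follows is electronic energy at B3LYP-D3(BJ)/def2-SVP in the gas phase wherever nothing else is named, with each barrier counted from the reactant at its lowest located minimum.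

What does a change of basis set alone do to the barrier? Going from B3LYP-D3(BJ)/def2-SVP to B3LYP-D3(BJ)/6-31G(d)//B3LYP-D3(BJ)/def2-SVP, in electronic energy in the gas phase, moves the barrier, counted from the reactant at its lowest located minimum, by 0.1 kcal/mol, which counts as about the same. The next question concerns a new functional on the same basis set. Going from B3LYP-D3(BJ)/def2-SVP to PBE0-D3(BJ)/def2-SVP//B3LYP-D3(BJ)/def2-SVP, in electronic energy in the gas phase, raises the barrier, counted from the reactant at its lowest located minimum, by 3.5 kcal/mol. What happens when functional and basis set both change? Going from B3LYP-D3(BJ)/def2-SVP to M06-2X/6-311+G(d,p)//B3LYP-D3(BJ)/def2-SVP, in electronic energy in the gas phase, raises the barrier, counted from the reactant at its lowest located minimum, by 1.8 kcal/mol. That basis set stays for one further functional. Going from B3LYP-D3(BJ)/def2-SVP to ωB97X-D/6-311+G(d,p)//B3LYP-D3(BJ)/def2-SVP, in electronic energy in the gas phase, raises the barrier, counted from the reactant at its lowest located minimum, by 3.4 kcal/mol. One level remains to be checked, with its own functional and basis set. Going from B3LYP-D3(BJ)/def2-SVP to ωB97M-V/def2-TZVP//B3LYP-D3(BJ)/def2-SVP, in electronic energy in the gas phase, raises the barrier, counted from the reactant at its lowest located minimum, by 2.9 kcal/mol.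

A shift still leaves open the values themselves, so here they are in the same sequence. The optimised structures start the series with a barrier of 9.9 kcal/mol in electronic energy above the reactant at its lowest located minimum at B3LYP-D3(BJ)/def2-SVP in the gas phase. The calculation continues with a barrier of 9.8 kcal/mol in electronic energy above the reactant at its lowest located minimum at B3LYP-D3(BJ)/6-31G(d)//B3LYP-D3(BJ)/def2-SVP in the gas phase. Next stands a barrier of 13.4 kcal/mol in electronic energy above the reactant at its lowest located minimum at PBE0-D3(BJ)/def2-SVP//B3LYP-D3(BJ)/def2-SVP in the gas phase. After that comes a barrier of 11.7 kcal/mol in electronic energy above the reactant at its lowest located minimum at M06-2X/6-311+G(d,p)//B3LYP-D3(BJ)/def2-SVP in the gas phase. The series then has a barrier of 13.3 kcal/mol in electronic energy above the reactant at its lowest located minimum at ωB97X-D/6-311+G(d,p)//B3LYP-D3(BJ)/def2-SVP in the gas phase. It closes with a barrier of 12.8 kcal/mol in electronic energy above the reactant at its lowest located minimum at ωB97M-V/def2-TZVP//B3LYP-D3(BJ)/def2-SVP in the gas phase.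

One question is still open: how do the two sides of the step compare in energy? The series starts with a -31.8 kcal/mol reaction energy in electronic energy between the separate, relaxed molecules of the two sides at B3LYP-D3(BJ)/def2-SVP in the gas phase. Next stands a -29.8 kcal/mol reaction energy in electronic energy between the separate, relaxed molecules of the two sides at B3LYP-D3(BJ)/6-31G(d)//B3LYP-D3(BJ)/def2-SVP in the gas phase. The sequence goes on with a -23.7 kcal/mol reaction energy in electronic energy between the separate, relaxed molecules of the two sides at PBE0-D3(BJ)/def2-SVP//B3LYP-D3(BJ)/def2-SVP in the gas phase and a -35.1 kcal/mol reaction energy in electronic energy between the separate, relaxed molecules of the two sides at M06-2X/6-311+G(d,p)//B3LYP-D3(BJ)/def2-SVP in the gas phase. It closes with a -33.4 kcal/mol reaction energy in electronic energy between the separate, relaxed molecules of the two sides at ωB97X-D/6-311+G(d,p)//B3LYP-D3(BJ)/def2-SVP in the gas phase and a -34.6 kcal/mol reaction energy in electronic energy between the separate, relaxed molecules of the two sides at ωB97M-V/def2-TZVP//B3LYP-D3(BJ)/def2-SVP in the gas phase.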